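I start with what the forecaster could see. It saw the drawn structures, the list of bonds that change, the method and the medium. It saw no number from the calculation.

The reactant is `C[CH:7]([OH:5])[NH:9][C:6](=O)O`. C7 carries a methyl group, the hydroxyl oxygen O5 and the nitrogen N9. N9 is bonded on its other side to C6, the carbon of the acid group. The products are `[H]/[N:9]=[CH:7]/C` and `O=[C:6](O)[OH:5]`. I read off the changes. C6-O5 forms. N9-C6 breaks. C7-O5 breaks. C7-N9 rises to a double bond. No hydrogen changes its partner. The reacting atoms are O5, C7, N9 and C6, so the ring at the saddle point has four atoms.

Now the forecast. The forecaster reasoned that a ring of four centres cannot line up its orbitals well. It expected a costly step for that reason. The forecaster thought that the methyl group on C7 would steady the positive character arising there as O5 leaves. It reasoned that the carbonyl carbon C6 should take up the incoming oxygen readily, and that these two effects would ease the cost somewhat. The forecaster pictured the oxygen adding to C6 a little before the nitrogen is released. The forming bond was therefore expected to be stretched beyond a normal single bond yet clearly bonding. The breaking N9-C6 bond was expected to be only moderately stretched. The forecaster argued that the ring would keep all three changes in progress at the saddle point. It concluded that the saddle point would lie between the two ends of the path.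

Now I go to the calculation, geometry before energy. How long are the three bonds at the saddle point? The calculation gives 1.67 Å for C6-O5 and 1.59 Å for N9-C6 and 2.05 Å for C7-O5 at the transition state. I need the end points to place these. The path starts from an N9-C6 distance of 1.37 Å at the reactant end of the path and a C7-O5 distance of 1.41 Å. It finishes with a C6-O5 distance of 1.35 Å at the product end of the path.

Lengths are one view. Bond orders are the other, and a convention comes with them: the bond orders are of Wiberg's kind, in the IAO basis and the charges are IAO charges, at B3LYP-D3(BJ)/def2-SVP. The calculation finds C6-O5 with a bond order of 0.57 at the transition state and N9-C6 with a bond order of 0.72. For the two breaking bonds, the bond order of C7-O5 at the transition state, 0.32, is smaller than that of N9-C6, 0.72. The bond that becomes the double bond appears as C7-N9 with a bond order of 1.44 at the transition state. On the sequence, along the path N9-C6 lags behind C7-O5. As an overall measure, on average the three forming and breaking bonds stand at 53% of their change in bond order at the transition state. About the shape of the path, the path has a single stage.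

What moves in the imaginary mode? The saddle point has a single imaginary frequency of 537i cm-1. Within it, C7-O5 makes up 51% of the stretching of the three forming and breaking bonds in the imaginary mode, and N9-C6 makes up 11% of the stretching of the three forming and breaking bonds in the imaginary mode.

Now I need the energy. One convention, stated once: what follows is electronic energy at M06-2X/def2-TZVP on geometries from B3LYP-D3(BJ)/def2-SVP in the gas phase wherever nothing else is named, with each barrier counted from the minimum at the reactant end of the path. The calculation gives a barrier of 67.7 kcal/mol in electronic energy above the minimum at the reactant end of the path at M06-2X/def2-TZVP//B3LYP-D3(BJ)/def2-SVP in the gas phase. Across the whole step it gives a reaction energy of 5.2 kcal/mol in electronic energy between the minima at the two ends of the path at M06-2X/def2-TZVP//B3LYP-D3(BJ)/def2-SVP in the gas phase.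

I take the guesses one at a time. On the height: the blind forecast of 38.0 kcal/mol for the barrier in electronic energy above the minimum at the reactant end of the path at M06-2X/def2-TZVP//B3LYP-D3(BJ)/def2-SVP in the gas phase came out 29.7 kcal/mol too low. On the forming bond: the blind forecast of 1.95 Å for C6-O5 at the transition state came out 0.28 Å too long. On the breaking bond to nitrogen: the forecast of 1.70 Å for N9-C6 came out 0.11 Å too long, which counts as a hit. On the place of the saddle point along the path: the blind forecast that the transition state would be central holds: the transition state is central.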